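I start with what the forecaster had in front of it: the structures, the bonds that change, and what was asked. It had no number from the calculation. I read the drawing with the same eyes. Here it is: `CC(=O)[C@@:3](C)([CH3:4])[S@@:1](C)=[O:8]>>CC(=O)[C:3](C)=[CH2:4].C[S:1][OH:8]`.

The step drawn here, read from left to right, is a sulfoxide syn elimination.

I go through the atoms. C3 carries a methyl group, an acetyl group, the sulfur S1 and the carbon C4. S1 carries a methyl group of its own and the oxygen O8. H4 sits on C4. Now the changes. The H4-O8 bond forms. The H4-C4 and C3-S1 bonds break. C4-C3 rises to a double bond, and S1-O8 drops to a single bond. One product keeps the acetyl group on C3, right beside that double bond. The other keeps S1, its methyl group and O8, with the former H4 now on O8.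

Next comes the forecaster's reasoning, in brief. It reasoned that the acetyl group would stabilise partial negative character on C3 during the cleavage. It reasoned that the same group would conjugate with the new double bond. The forecaster expected the tertiary centre to lower the barrier as well. It concluded that the step should be a somewhat accelerated one. For the geometry, the forecaster reasoned that hydrogen transfer and carbon-sulfur cleavage should run fairly synchronously. The forecaster concluded that the transition state would be central. It expected a stretched H4-C4 bond at that point. It expected a partly formed H4-O8 bond there too.

Now I go to the calculation. I ask how high the climb is. The level is ωB97M-V/def2-TZVP//B3LYP-D3(BJ)/def2-SVP in the gas phase and the energies are given in electronic energy, unless something else is named; a barrier is counted from the reactant at its lowest located minimum. The barrier in electronic energy above the reactant at its lowest located minimum in the gas phase, always with the saddle point and the minima on both sides as optimised at B3LYP-D3(BJ)/def2-SVP, comes to 20.3 kcal/mol at B3LYP-D3(BJ)/def2-SVP, 26.3 kcal/mol at B3LYP-D3(BJ)/def2-TZVP, 29.5 kcal/mol at M06-2X/6-31G(d), 23.1 kcal/mol at PBE0-D3(BJ)/def2-SVP and 33.3 kcal/mol at ωB97M-V/def2-TZVP. The blind forecast of 23.0 kcal/mol for the barrier in electronic energy above the reactant at its lowest located minimum at ωB97M-V/def2-TZVP//B3LYP-D3(BJ)/def2-SVP in the gas phase lies 10.3 kcal/mol under the calculated value.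

I stay with the energies for two more questions. What do the two sides of the step do? The step comes with a 17.9 kcal/mol reaction energy in electronic energy between the separate, relaxed molecules of the two sides at ωB97M-V/def2-TZVP//B3LYP-D3(BJ)/def2-SVP in the gas phase. What does a continuum do to the height? Going from the gas phase to a conductor-like polarizable continuum model of acetonitrile at B3LYP-D3(BJ)/def2-SVP, in electronic energy, moves the barrier, counted from the reactant at its lowest located minimum, by 0.8 kcal/mol, which counts as about the same.

I turn to the saddle point itself. The transition state here has its acetyl carbonyl group s-trans to the forming C4-C3 double bond. It carries a single imaginary frequency of 909i cm-1. Which atoms move in that mode? H4-O8 makes up 55% of the stretching of the three forming and breaking bonds in the imaginary mode, and H4-C4 makes up 44% of the stretching of the three forming and breaking bonds in the imaginary mode. C3-S1 makes up 0% of the stretching of the three forming and breaking bonds in the imaginary mode.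

I follow the hydrogen now. On the oxygen side I find H4-O8 measuring 1.32 Å at the transition state, against H4-O8 measuring 0.98 Å at the product end of the path. The blind forecast of 1.30 Å for H4-O8 at the transition state is 0.02 Å shorter than the calculated value and counts as a hit.

On the carbon side the optimised structure has H4-C4 measuring 1.30 Å, against H4-C4 measuring 1.10 Å at the reactant end of the path. The blind forecast of 1.35 Å for H4-C4 at the transition state is 0.05 Å longer than the calculated value and counts as a hit.

The sulfur end is next. Its distance goes from C3-S1 measuring 1.93 Å at the reactant end of the path to C3-S1 measuring 2.58 Å at the transition state.

Next question: the bond orders. The charges are IAO charges and the bond orders are of Wiberg's kind, in the IAO basis, at B3LYP-D3(BJ)/def2-SVP. At the saddle point I read an H4-O8 bond order of 0.38 at the transition state and an H4-C4 bond order of 0.51. The bond order of C3-S1 at the transition state, 0.30, is smaller than that of H4-C4, 0.51. The new double bond shows a C4-C3 bond order of 1.33 at the transition state.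

I put these on a common scale. H4-O8 has covered 45% of the way to its product bond order, and H4-C4 has covered 47% of the way to its product bond order. C3-S1 has covered 62% of the way to its product bond order. On average the three forming and breaking bonds stand at 52% of their change in bond order. Along the path the bonds change in one stage.

As to where the saddle point sits on the way from one side to the other, the blind forecast that the transition state would be central holds: the transition state is central.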